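Question: for the reaction `Br[C:1]#[N+:4][O-:8].O=C1CCC[C:6](Cl)=[CH:2]1>>O=C1CCC[C@@:6]2(Cl)[C:1](Br)=[N:4][O:8][C@@H:2]12`, which bonds have to be made and which change, and what does its barrier come to?

As drawn, from left to right, this step is a 1,3-dipolar cycloaddition of a nitrile oxide to an alkene.

The bonds to be made are C1-C6 and O8-C2. No bond has to be broken outright: C1-N4 drops to a double bond and C6-C2 drops to a single bond. The bond O8-N4 is drawn single on both sides.

The nitrile oxide `[O-:8][N+:4]#[C:1]Br` is a three-atom unit of C1, N4 and O8. C1 bears bromine and is triple-bonded to N4. N4 bears the formal positive charge, and O8, singly bonded to N4, bears the formal negative charge.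

The alkene `O=C1[CH:2]=[C:6](Cl)CCC1` is a ketone with a six-membered ring. Its ring holds the carbonyl carbon, three methylene groups, and the double bond between C6 and C2. C2 bears one hydrogen and is bonded directly to the carbonyl carbon. C6 bears chlorine and is bonded to a methylene group of the ring. The carbonyl group and the methylene groups take no part in the bond changes.

The two ends of the three-atom unit are joined to the two ends of the alkene: C1 to the chlorine-bearing C6, and O8 to the hydrogen-bearing C2.

New in the product `O=C1CCC[C@@:6]2(Cl)[C:1](Br)=[N:4][O:8][C@@H:2]12` is a five-membered ring of C1, N4, O8, C2 and C6, fused to the six-membered ring along C6-C2. C1 bears bromine and stands double-bonded to N4, neither N4 nor O8 carries a formal charge, and C6 bears chlorine and C2 hydrogen, each drawn as a stereocentre.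

B3LYP-D3(BJ)/def2-SVP, gas phase, for energies, geometries and harmonic frequencies alike; in this class two molecules meet at the saddle point, and both barriers count from the separated molecules.

The energy that vibrations keep at absolute zero, the zero-point energy, differs between starting point and saddle point: that difference is added.

In electronic energy 11.4 kcal/mol, with zero-point energy 11.8 kcal/mol: this reaction's correction comes to +0.4 kcal/mol.

Over 1,460 counted reactions of the class: a median of +0.8 kcal/mol, +0.2 kcal/mol to +1.2 kcal/mol for four in five.

Among these reactions a correction of +0.8 kcal/mol brought the electronic barrier to the one with zero-point energy, within a margin of 0.6 kcal/mol, in at least four cases in five.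

Here: 12.2 kcal/mol by the sum, 11.8 kcal/mol by the calculation: 0.4 kcal/mol apart, inside the margin.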